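Let us begin with what we have drawn on the board, the four-membered ring `O=[C:1]1[CH2:4]/[C:7](=C/OC(F)(F)F)[O:9]1`. Going round it we meet C1, C4, C7 and O9. C1 carries the carbonyl oxygen and is bonded to the ring oxygen O9, C4 is a methylene between C1 and C7, and C7 carries an exocyclic double bond. The outer carbon of that double bond bears one hydrogen and a trifluoromethoxy group. The ring is a lactone, with O9 joining the carbonyl carbon C1 to the alkene carbon C7.

Each way of opening this ring breaks two opposite ring bonds and leaves two molecules. One path is the loss of carbon dioxide: `O=[C:1]1[CH2:4]/[C:7](=C/OC(F)(F)F)[O:9]1>>O=[C:1]=[O:9].FC(F)(F)OC=[C:7]=[CH2:4]`. There C4-C1 and O9-C7 break, while C4-C7 and C1-O9 rise to double bonds. Beside the carbon dioxide we are left with an allene that keeps the trifluoromethoxy group. The other path is the loss of a ketene: `O=[C:1]1[CH2:4]/[C:7](=C/OC(F)(F)F)[O:9]1>>O=[C:1]=[CH2:4].FC(F)(F)OC=[C:7]=[O:9]`. There C4-C7 and C1-O9 break, while C4-C1 and O9-C7 rise to double bonds. This path leaves ketene itself and a second ketene that keeps the trifluoromethoxy group. The same four ring bonds serve on both paths, with their roles swapped.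

We have a blind forecast to set beside this. The forecaster reasoned that the cumulated double bonds of the two ketenes would grow directly out of the carbonyl and the exocyclic double bond. For the loss of carbon dioxide the forecaster expected that the alkyl-oxygen bond would loosen first and that C7 would take on cationic character. The forecaster judged that such character on an alkene carbon would be poorly tolerated. It reasoned that the oxygen on the neighbouring carbon could give no help because its lone pair would be conjugated with the double bond. The forecaster thought that the trifluoromethyl group would drain that oxygen as well. The forecaster thought that the pull of forming carbon dioxide would be felt after the transition state. The forecaster expected that the ketene path would have the lower barrier, and it guessed a figure for the gap.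

For the energies, the level is ωB97M-V/def2-TZVP//B3LYP-D3(BJ)/def2-SVP in the gas phase and the energies are given in electronic energy, unless something else is named; a barrier is counted from the reactant at its lowest located minimum. Now the two barriers: the blind forecast that the loss of a ketene path would have the lower barrier holds: the barrier in electronic energy above the reactant at its lowest located minimum at ωB97M-V/def2-TZVP//B3LYP-D3(BJ)/def2-SVP in the gas phase on the loss of carbon dioxide path, 58.8 kcal/mol, is higher than that on the loss of a ketene path, 46.8 kcal/mol. The blind forecast of 8.0 kcal/mol for the gap by which the loss of a ketene path would lie below the other, both barriers taken in electronic energy above the reactant at its lowest located minimum at ωB97M-V/def2-TZVP//B3LYP-D3(BJ)/def2-SVP in the gas phase, came out 4.0 kcal/mol too small.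

To follow each path to its saddle point we fix our terms: by bond order is meant the Wiberg bond order in the IAO basis, by charge the IAO charge, at B3LYP-D3(BJ)/def2-SVP. We take the carbon dioxide path first, and the optimised structure has C4-C1 at 1.89 Å and O9-C7 at 2.03 Å at the transition state of the loss of carbon dioxide path. O9-C7 is further along than C4-C1 at the transition state of the loss of carbon dioxide path, and the transition state of the loss of carbon dioxide path is late. Over on the other arrow, the saddle point has C4-C7 at 1.62 Å and C1-O9 at 2.40 Å at the transition state of the loss of a ketene path. At the transition state of the loss of a ketene path, C1-O9 is further along than C4-C7, and the transition state of the loss of a ketene path is central.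

Let us write the outcome beside the two arrows on the board. The loss of a ketene path is favoured over the loss of carbon dioxide path, of the paths computed: the barrier in electronic energy above the reactant at its lowest located minimum at ωB97M-V/def2-TZVP//B3LYP-D3(BJ)/def2-SVP in the gas phase of the loss of carbon dioxide path lies 12.0 kcal/mol above that of the loss of a ketene path. We can set a second pair of barriers beside these: the barrier in electronic energy above the reactant at its lowest located minimum at B3LYP-D3(BJ)/def2-SVP in the gas phase on the loss of carbon dioxide path, 54.5 kcal/mol, is higher than that on the loss of a ketene path, 46.5 kcal/mol. Next we look past the saddle points to the separated molecules. The reaction energy in electronic energy between the separate, relaxed molecules of the two sides at ωB97M-V/def2-TZVP//B3LYP-D3(BJ)/def2-SVP in the gas phase on the loss of carbon dioxide path, 0.4 kcal/mol, is lower than that on the loss of a ketene path, 34.5 kcal/mol.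

Now we go back to the saddle points and compare the ring atoms one at a time. At the methylene, the charge on C4 at the transition state of the loss of carbon dioxide path, -0.41 e, is more negative than that at the transition state of the loss of a ketene path, -0.33 e. At the ring oxygen, the charge on O9 at the transition state of the loss of a ketene path, -0.52 e, is more negative than that at the transition state of the loss of carbon dioxide path, -0.47 e. At the carbonyl carbon, the charge on C1 at the transition state of the loss of a ketene path, 0.57 e, is more negative than that at the transition state of the loss of carbon dioxide path, 0.62 e. That brings us to C7, the carbon that carries the exocyclic double bond. The charge on C7 at the transition state of the loss of a ketene path, 0.27 e, is more positive than that at the transition state of the loss of carbon dioxide path, 0.17 e. Does the barrier go along with the charge on C7 at the transition state?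

In this pair the lower barrier in electronic energy above the reactant at its lowest located minimum at ωB97M-V/def2-TZVP//B3LYP-D3(BJ)/def2-SVP in the gas phase goes with the more positive charge on C7 at the transition state.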